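`CC/[C:4](C(=[OH+])[CH:1]=[CH2:6])=[CH:7]\Cl`

A chlorine atom and one hydrogen sit on C7 of the cation in `CC/[C:4](C(=[OH+])[CH:1]=[CH2:6])=[CH:7]\Cl>>CC[C:4]1=C(O)[CH+:1][CH2:6][C@H:7]1Cl`, and an ethyl group sits on C4. The step drawn here, read from left to right, is a Nazarov cyclisation.

In the reactant `[CH2:6]=[CH:1]C(=[OH+])/[C:4](=[CH:7]/Cl)CC`, C4 and C7 are joined by a double bond. Besides the ethyl group, C4 carries a bond to a central carbon that has no label. This central carbon bears an oxygen through a double bond, and that oxygen carries one hydrogen and the positive formal charge. On its other side, the central carbon is bonded to C1, which has one hydrogen and is joined by a double bond to C6, a methylene end. The carbon chain thus runs from C7 through C4, the central carbon and C1 to C6: five carbons in a row, with a carbon-carbon double bond at each end and the protonated carbonyl group in the middle. The ends of this chain, C6 and C7, are the atoms that become bonded, and the C6-C7 bond forms. C6-C1 drops to a single bond. C4-C7 also drops to a single bond.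

The product `CC[C:4]1=C(O)[CH+:1][CH2:6][C@H:7]1Cl` is a five-membered ring of C4, the central carbon, C1, C6 and C7. New in it are the C6-C7 bond, a hydroxyl group on the central carbon, and a double bond from that carbon to C4, which retains the ethyl group. C1 now bears the positive formal charge along with its one hydrogen, C6 is a ring methylene, and C7 is a stereocentre bearing chlorine and hydrogen.

Gas phase, electronic energies, barriers from the reactant at its lowest located minimum; the geometries come from B3LYP-D3(BJ)/def2-SVP. Between B3LYP-D3(BJ)/def2-SVP and B3LYP-D3(BJ)/def2-TZVP this step's barrier moves by -0.5 kcal/mol: from 18.6 kcal/mol to 18.1 kcal/mol. For that change the class's median is -0.4 kcal/mol over 73 steps computed alike; eight of ten lie between -1.4 kcal/mol and +0.2 kcal/mol; this step lies inside that span. The class's median move, -0.4 kcal/mol, is small: what counts on a next step of this class computed alike is the allowance: the barrier at B3LYP-D3(BJ)/def2-SVP with the median added came within 1.0 kcal/mol of the barrier at B3LYP-D3(BJ)/def2-TZVP in eight of ten or more of these steps. On this step itself 18.6 kcal/mol with the median added gives 18.2 kcal/mol, 0.1 kcal/mol from the 18.1 kcal/mol at B3LYP-D3(BJ)/def2-TZVP: within that allowance; without the median added the miss is 0.5 kcal/mol; this step is one of the 73 steps counted.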